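The methylthio member: `Br[C:7]#[N+:4][O-:5].CS[CH:1]=[CH2:2]>>CS[C@H:1]1[C:7](Br)=[N:4][O:5][CH2:2]1`

The 4-chlorophenyl member: `Br[C:7]#[N+:4][O-:5].Clc1ccc([CH:1]=[CH2:2])cc1>>Clc1ccc([C@@H:1]2[C:7](Br)=[N:4][O:5][CH2:2]2)cc1`

The two reactions drawn here belong to one class: read from left to right, each is a 1,3-dipolar cycloaddition of a nitrile oxide to an alkene.

The single change between the two structures is the group on C1 of the alkene: a methylthio group in the methylthio member, a 4-chlorophenyl group in the 4-chlorophenyl member. The partner of both alkenes is bromonitrile oxide, an open chain in which C7 carries bromine and is triple-bonded to N4, and N4, with a formal positive charge, is bonded to O5, with a formal negative charge. In each alkene, C1 and C2 share the double bond; C2 is a methylene end, and C1 carries one hydrogen and the group. In the methylthio member, sulfur is bonded to C1 and bears a methyl group; in the 4-chlorophenyl member, a carbon of the benzene ring is bonded to C1, with chlorine para to that carbon. Two new bonds form, C7-C1 and O5-C2, and no bond breaks as drawn. C1-C2 drops to a single bond, and C7-N4 is drawn triple in the nitrile oxide and double in the products. The group thus sits directly on C1, an atom that gains a bond. Each product is an isoxazoline, a five-membered ring running through C1, C7, N4, O5 and C2, with bromine on C7 and with C1 as a stereocentre.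

A barrier means, for both members, the height above the separated molecules; one set of geometries, from B3LYP-D3(BJ)/def2-SVP, serves both levels; two barriers that lie 1.0 kcal/mol or less apart count as too close to call; the kind of energy and the medium stay the same throughout: electronic energy, in the gas phase. At B3LYP/def2-SVP the barrier is 15.4 kcal/mol for the methylthio member and 13.3 kcal/mol for the 4-chlorophenyl member; between the two lies a gap of 2.1 kcal/mol, the 4-chlorophenyl member being the lower. The methylthio member comes to a barrier of 8.0 kcal/mol at B3LYP-D3(BJ)/def2-SVP, the 4-chlorophenyl member to one of 5.2 kcal/mol: the two lie 2.8 kcal/mol apart, and the 4-chlorophenyl member has the lower barrier. The barriers move by -7.4 kcal/mol for the methylthio member and by -8.1 kcal/mol for the 4-chlorophenyl member between B3LYP/def2-SVP and B3LYP-D3(BJ)/def2-SVP; with its sign, as the 4-chlorophenyl member's barrier less the methylthio member's, the gap reads -2.1 kcal/mol and then -2.8 kcal/mol: a move of 0.7 kcal/mol. Among 781 counted pairs that 884 reactions of the class form, the same change of level moves a barrier by 7.6 kcal/mol in the median and a pair's gap by 0.5 kcal/mol, sizes without sign; eight of ten gaps move by 1.2 kcal/mol or less; the order that is called at B3LYP/def2-SVP, in 420 pairs, stands at B3LYP-D3(BJ)/def2-SVP in 353, is turned round in 8 and is too close to call in 59; the count holds this pair too. With a further pair of the class in view, the gap at B3LYP/def2-SVP stands for the gap at B3LYP-D3(BJ)/def2-SVP, give or take 1.2 kcal/mol in eight cases of ten; a single barrier is another matter: its median move, 7.6 kcal/mol, is at least twice the gap's, 0.5 kcal/mol; these numbers leave aside how near either level comes to the truth. Worked on this pair: a move of 0.7 kcal/mol, within the 1.2 kcal/mol that eight of ten keep; the order of the two holds, with the 4-chlorophenyl member the lower at B3LYP/def2-SVP as at B3LYP-D3(BJ)/def2-SVP.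

How often such an estimate holds was counted on some computed cases of the class; for further cases it may hold less often.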